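`c1ccc([C:9]#[N+:3][S-:6])cc1.C/[CH:4]=[CH:2]/C=O`

Both reactions use the same partner, `[S-:6][N+:3]#[C:9]c1ccccc1`, with its chain of C9, N3 and S6, and both use a carbon-carbon double bond, C2-C4, with a methyl group on C4. The phenyl ring on C9 is common to both as well. The formyl member is drawn as `c1ccc([C:9]#[N+:3][S-:6])cc1.C/[CH:4]=[CH:2]/C=O>>C[C@@H:4]1[S:6][N:3]=[C:9](c2ccccc2)[C@H:2]1C=O`. C9-C2 forms, S6-C4 forms, C2-C4 drops to a single bond, N3-C9 drops to a double bond, and a ring closes through S6, N3, C9, C2 and C4. The methyl member makes the same two bonds.

The one change sits on C2: the formyl member starts from `C/[CH:4]=[CH:2]/C=O`, the methyl member from `C/[CH:2]=[CH:4]/C`. In the methyl member, both ends of the double bond carry a methyl group. C2 is an atom that gains a bond, and the varied group stands directly on it. C4, the carbon that gains the other bond, is next door. What does the swap do to the barrier? What charge sits on C2 and C9 at the transition state, and on the two atoms of S6-C4? Does either member's pair of bonds come along differently?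

The setting, unless another is named: electronic energy, ωB97M-V/def2-TZVP//B3LYP-D3(BJ)/def2-SVP, the gas phase, with a barrier measured from the separated molecules. In the calculation, going from the methyl member to the formyl member lowers the barrier in electronic energy above the separated molecules at ωB97M-V/def2-TZVP//B3LYP-D3(BJ)/def2-SVP in the gas phase by 5.1 kcal/mol, from 11.4 kcal/mol to 6.3 kcal/mol. Computed for the end of the step, the reaction energy in electronic energy between the separate, relaxed molecules of the two sides at ωB97M-V/def2-TZVP//B3LYP-D3(BJ)/def2-SVP in the gas phase for the methyl member, -51.7 kcal/mol, is lower than that for the formyl member, -46.3 kcal/mol.

Now the transition state of each member. Bond orders are Wiberg bond orders in the IAO basis and charges are IAO charges, at B3LYP-D3(BJ)/def2-SVP. In the optimised structures, the transition state is early in both members, and the two members are about the same in the mean share of their change in bond order that the two forming bonds have made and the synchronicity, all at the transition state. Start with the carbon carrying the varied group, C2, the end of the double bond that meets C9. On this atom, the charge on C2 at the transition state of the formyl member, -0.24 e, is more negative than that at the transition state of the methyl member, -0.15 e. Across the forming bond at C9, the charge on C9 at the transition state of the formyl member, 0.13 e, is more positive than that at the transition state of the methyl member, 0.10 e. Then comes the other new bond, S6-C4. At its carbon end, the charge on C4 at the transition state of the formyl member, -0.08 e, is more positive than that at the transition state of the methyl member, -0.11 e. At its sulfur end, the charge on S6 at the transition state of the formyl member, 0.07 e, is more positive than that at the transition state of the methyl member, 0.01 e. Does the charge on S6 go along with the barrier in this pair?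

In this pair the lower barrier in electronic energy above the separated molecules at ωB97M-V/def2-TZVP//B3LYP-D3(BJ)/def2-SVP in the gas phase goes with the more positive charge on S6 at the transition state.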